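A: Here is the step: `C/[CH:9]=[N:7]\[C:1](C)(C)[C:6](N)=O>>C/[CH:9]=[N+:7](/[C:6](N)=O)[C-:1](C)C`. On the left, C1 carries two methyl groups and the amide carbon C6. C1 is also bonded to N7, and N7 is doubly bonded to C9, which bears one methyl group and one hydrogen.

B: And on the right?

A: C6, still with its oxygen and its amino group, now stands on N7. The amide group has shifted from C1 to the neighbouring nitrogen. C6-N7 is the new bond and C1-C6 is lost, so one bond forms and one breaks in the drawing. C1 keeps its two methyl groups and carries a formal negative charge, N7 a formal positive one, and C9 still has its methyl group and its hydrogen.

B: What shape do the reacting atoms take on the way?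

A: At the saddle point C1, C6 and N7 form a ring of three atoms. That saddle point and the minima on both sides were optimised at B3LYP-D3(BJ)/def2-SVP in gas phase.

B: Then two questions stay open. How high does the saddle point lie above the reactant, and how far does that number differ from level to level?

A: Start with the level of the geometries. Unless something else is named, an energy here is an electronic energy at B3LYP-D3(BJ)/def2-SVP in the gas phase, and a barrier is counted from the minimum at the reactant end of the path. The calculation gives a 62.0 kcal/mol barrier in electronic energy above the minimum at the reactant end of the path at B3LYP-D3(BJ)/def2-SVP in the gas phase. The step as a whole carries a reaction energy of 35.6 kcal/mol in electronic energy between the minima at the two ends of the path at B3LYP-D3(BJ)/def2-SVP in the gas phase.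

B: What comes next on those structures?

A: Next is B3LYP/def2-SVP, as a single point. It yields a 61.1 kcal/mol barrier in electronic energy above the minimum at the reactant end of the path at B3LYP/def2-SVP//B3LYP-D3(BJ)/def2-SVP in the gas phase. For the two ends of the step, these single points come to a reaction energy of 35.1 kcal/mol in electronic energy between the minima at the two ends of the path at B3LYP/def2-SVP//B3LYP-D3(BJ)/def2-SVP in the gas phase. Set against B3LYP-D3(BJ)/def2-SVP, B3LYP/def2-SVP//B3LYP-D3(BJ)/def2-SVP moves the barrier, counted from the minimum at the reactant end of the path, by 0.9 kcal/mol, which counts as about the same, both in electronic energy in the gas phase.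

B: And ωB97M-V/def2-TZVP, also as a single point on those structures?

A: There the saddle point stands at a 67.2 kcal/mol barrier in electronic energy above the minimum at the reactant end of the path at ωB97M-V/def2-TZVP//B3LYP-D3(BJ)/def2-SVP in the gas phase. The whole step comes out with a reaction energy of 43.4 kcal/mol in electronic energy between the minima at the two ends of the path at ωB97M-V/def2-TZVP//B3LYP-D3(BJ)/def2-SVP in the gas phase. Set against B3LYP-D3(BJ)/def2-SVP, ωB97M-V/def2-TZVP//B3LYP-D3(BJ)/def2-SVP raises the barrier, counted from the minimum at the reactant end of the path, by 5.2 kcal/mol, both in electronic energy in the gas phase.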